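How do I read this step from its structures, and what margin do I keep on its number for a further step of the same kind?

Begin with what stands at the reacting atoms in `Fc1ccccc1[C:2](c1ccccc1F)=[O+:7][O-:5].[OH2:8]>>Fc1ccccc1[C:2](c1ccccc1F)([O:7][OH:5])[OH:8]`: C2 carries two identical aromatic rings, and each ring has a fluorine on the ring carbon next to the one bonded to C2.

As drawn, from left to right, this step is an addition of the O-H bond of a single water or alcohol molecule across a carbonyl oxide, computed in the gas phase.

On the left, the carbonyl oxide has C2 doubly bonded to O7, and O7 singly bonded to the terminal oxygen O5. The drawing puts a formal positive charge on O7 and a formal negative charge on O5. C2 bears no hydrogen, only the two rings and O7. The partner is water, whose oxygen O8 holds two hydrogens, one of them named H8.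

On the right stands one neutral molecule with no formal charges. C2 has four single bonds there: to the two rings, to O7 and to O8. O8 has one hydrogen left and is a hydroxyl group on C2. O7 and O5 make up a hydroperoxy group on the same carbon, with H8 at its end.

Two bonds are new: C2-O8 forms, and O5-H8 forms. One bond is gone: O8-H8 breaks, with H8 passing from O8 to O5. C2-O7 drops to a single bond.

The energies are electronic, in the gas phase; both levels are run on one set of geometries, from B3LYP-D3(BJ)/def2-SVP; each reaction energy is taken between the separate, relaxed molecules of the two sides.

The reaction energy of this step is -43.9 kcal/mol at M06-2X/def2-TZVP, -43.3 kcal/mol at ωB97M-V/def2-TZVP, a shift of +0.6 kcal/mol.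

For this class (124 counted steps), the shift has a median of +1.6 kcal/mol, eight of ten from +0.6 kcal/mol to +2.2 kcal/mol; this step, one of those counted, lies at the lower end of that span.

For a further step in this class, the reaction energy at ωB97M-V/def2-TZVP is estimated as the one at M06-2X/def2-TZVP plus 1.6 kcal/mol, allowing 1.0 kcal/mol (how far that span reaches from its median); it is the shift's spread that the margin measures: how near either level comes to the true value is another matter; the margin, 1.0 kcal/mol, is more than half of the median's 1.6 kcal/mol: the rule tells which way the reaction energy shifts rather than by how much.

Applied to this step, the rule turns -43.9 kcal/mol into -42.3 kcal/mol (plus 1.6 kcal/mol); the value computed at ωB97M-V/def2-TZVP is -43.3 kcal/mol; the difference, 1.0 kcal/mol, is inside the margin; the rule aside, only 0.6 kcal/mol separates the value at M06-2X/def2-TZVP from the value at ωB97M-V/def2-TZVP: the estimate lies further off than that.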